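The forecaster in this case saw the structures of the step, the bonds that change, the level and the medium, and it saw no number from the calculation. The step as drawn is `CC[C:3]#[N+:2][N-:1]C.CS[C:6]#[C:5]C>>CC[c:3]1[n:2][n:1](C)[c:5](C)[c:6]1SC`. As drawn, from left to right, this step is a 1,3-dipolar cycloaddition of a nitrile imine to an alkyne. Partner A is `CC[C:3]#[N+:2][N-:1]C`, which bears N1, N2 and C3, and partner B is `C[C:5]#[C:6]SC`, which bears C5 and C6. In the drawing, N1 carries a methyl group and C3 an ethyl group, while C5 carries a methyl group and C6 a methylthio group. Two bonds form, C3-C6 and N1-C5. The product holds a ring of five atoms.

The forecaster reasoned that the triple bonds would be degraded to ring double bonds and that the step should run strongly downhill. It concluded that the transition state should come early, with both forming bonds still long. The forecaster reasoned that the methylthio group would polarize the alkyne, but it mistook C6 for the nucleophile-like end, which with this π donor is the far carbon C5, and it paired C6 with C3 as the electrophilic carbon end of the dipole. The nitrogen end N1 would then close onto C5. The forecaster reasoned that the sulfur would stabilize charge developing at C6. It expected C3-C6 to be the shorter of the two forming bonds at the transition state and N1-C5 to be clearly longer. For the barrier, the forecaster judged that a reactive dipole and a flexible alkyne should give a low intrinsic value. It reasoned that the methyl and methylthio groups would raise the frontier orbital energy of the alkyne, and that this would do nothing to help a dipole with a weakly electrophilic carbon end. The forecaster concluded that the barrier should lie a bit above that of an unsubstituted pair.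

The calculation locates a saddle point with a single imaginary frequency of 313i cm-1. The path runs in one stage. The optimised structure has C3-C6 at 2.39 Å at the transition state. The forecast of 2.22 Å for C3-C6 is 0.17 Å shorter than the calculated value. The same structure has N1-C5 at 2.39 Å. The forecast of 2.45 Å for N1-C5 is 0.06 Å longer than the calculated value and counts as a hit. The ring of the product has C3-C6 at 1.43 Å at the product end of the path and N1-C5 at 1.36 Å.

Charges are IAO charges and bond orders are Wiberg bond orders in the IAO basis, at B3LYP-D3(BJ)/def2-SVP. The saddle point carries a bond order of 0.19 for C3-C6 at the transition state and a bond order of 0.19 for N1-C5. The bonds of the reacting framework stand at a bond order of 1.44 for N2-N1, a bond order of 2.12 for C3-N2 and a bond order of 2.50 for C6-C5. On average the two forming bonds stand at 15% of their change in bond order. The blind forecast that the transition state would be early holds: the saddle point is early. At the transition state, C3-C6 and N1-C5 are about equally far along, with a synchronicity of 1.00 at the transition state. In the motion of the saddle point, C3-C6 makes up 59% of the stretching of the two forming bonds in the imaginary mode, and N1-C5 makes up 41% of the stretching of the two forming bonds in the imaginary mode. Between the partners, partner A has given up 0.09 e of charge at the transition state, and partner B has taken up 0.09 e of charge at the transition state.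

The energies remain. Unless the sentence names something else, read every energy as electronic energy at ωB97X-D/def2-TZVP on geometries from B3LYP-D3(BJ)/def2-SVP in the gas phase and every barrier as measured from the separated molecules. For the separate partners, the gap from the HOMO of partner A to the LUMO of partner B at B3LYP-D3(BJ)/def2-SVP, 5.8 eV, is larger than the gap from the HOMO of partner B to the LUMO of partner A at B3LYP-D3(BJ)/def2-SVP, 5.5 eV. The step as a whole comes with a reaction energy that comes to -111.6 kcal/mol between the separate, relaxed molecules of the two sides, in electronic energy at ωB97X-D/def2-TZVP//B3LYP-D3(BJ)/def2-SVP in the gas phase. On the way to the saddle point, the electronic distortion energy of partner B at B3LYP-D3(BJ)/def2-SVP in the gas phase, 7.2 kcal/mol, is smaller than that of partner A, 9.6 kcal/mol. Against these costs stands an electronic interaction energy of -14.3 kcal/mol between the two distorted partners at the transition state at B3LYP-D3(BJ)/def2-SVP in the gas phase. The 9.6 kcal/mol of electronic energy to distort partner A, the 7.2 kcal/mol of electronic energy to distort partner B and the electronic interaction energy of -14.3 kcal/mol between them add up to the barrier of 2.5 kcal/mol in electronic energy above the separated molecules at B3LYP-D3(BJ)/def2-SVP in the gas phase. For the step as drawn, the calculation arrives at a barrier that comes to 8.6 kcal/mol above the separated molecules, in electronic energy at ωB97X-D/def2-TZVP//B3LYP-D3(BJ)/def2-SVP in the gas phase. The blind forecast of 13.0 kcal/mol for the barrier in electronic energy above the separated molecules at ωB97X-D/def2-TZVP//B3LYP-D3(BJ)/def2-SVP in the gas phase lies 4.4 kcal/mol over the calculated value.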